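`CC/[N:1]=[N+:8](\C)[N-:9]C(C)=O.C[CH:2]=[CH2:3]`

I start with the groups. N1 carries an ethyl group, N8 a methyl group and N9 an acetyl group. On the alkene, C2 carries a methyl group and C3 is a bare methylene end. N8 bears the formal plus charge and N9 the formal minus charge. Here is the step as drawn: `CC/[N:1]=[N+:8](\C)[N-:9]C(C)=O.C[CH:2]=[CH2:3]>>CC[N:1]1[N:8](C)[N:9](C(C)=O)[C@@H:2](C)[CH2:3]1`. I read the changes off it. N1-C3 forms and N9-C2 forms. N1-N8 drops to a single bond, and so does C3-C2. The product holds a five-membered ring.

As drawn, from left to right, this step is a 1,3-dipolar cycloaddition of an azimine to an alkene.

Now, what would one expect from these structures? The forecaster reasoned that the acetyl group on N9 would dampen the nucleophilic end of the dipole. It thought the alkyl groups on N1 and N8 would push the other way only weakly. The forecaster judged that the methyl group of the alkene would do little to lower the barrier. The forecaster expected a barrier somewhat above that of a bare azimine.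

I also need its view of the whole step. The forecaster argued that two new carbon-nitrogen bonds should outweigh the two lost pi bonds. It reasoned that the adjacent nitrogen-nitrogen single bonds of the ring should pay some of that back. The forecaster expected a partial loss of the acetyl conjugation at N9 as well. The forecaster concluded that the step should run downhill with those costs taken off the gain.

Time to fix a convention. Barriers are counted from the separated molecules; unless something else is named they are given in electronic energy, in the gas phase, at ωB97M-V/def2-TZVP//B3LYP-D3(BJ)/def2-SVP. The transition state computed for this step is the endo one. The calculation finds a barrier of 14.7 kcal/mol in electronic energy above the separated molecules at ωB97M-V/def2-TZVP//B3LYP-D3(BJ)/def2-SVP in the gas phase. The blind forecast of 17.0 kcal/mol for the barrier in electronic energy above the separated molecules at ωB97M-V/def2-TZVP//B3LYP-D3(BJ)/def2-SVP in the gas phase lies 2.3 kcal/mol over the calculated value.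

Next, the starting point. The two partners also form a complex at the reactant end of the path. Counting from that minimum, the computed climb is a barrier of 20.2 kcal/mol in electronic energy above the complex of the two partners at ωB97M-V/def2-TZVP//B3LYP-D3(BJ)/def2-SVP in the gas phase. Counted from the complex of the two partners the barrier in electronic energy at B3LYP-D3(BJ)/def2-SVP in the gas phase is 7.2 kcal/mol higher than counted from the separated molecules. Keep basis-set superposition in mind: with a double-zeta basis, partners that sit close use each other's basis functions, so the complex and the saddle point both come out a few kcal/mol too low relative to the separated molecules.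

Now I hold the geometries fixed and change only the method. Keeping the structures of the saddle point and of the minima on both sides as B3LYP-D3(BJ)/def2-SVP gave them, the barrier in electronic energy above the separated molecules in the gas phase is 7.6 kcal/mol at B3LYP-D3(BJ)/def2-SVP, 14.8 kcal/mol at M06-2X/def2-TZVP, 6.6 kcal/mol at PBE0-D3(BJ)/def2-SVP, 12.8 kcal/mol at ωB97X-D/6-311+G(d,p) and 14.7 kcal/mol at ωB97M-V/def2-TZVP. I take two of those steps on their own. Going from B3LYP-D3(BJ)/def2-SVP to M06-2X/def2-TZVP//B3LYP-D3(BJ)/def2-SVP, in electronic energy in the gas phase, raises the barrier, counted from the separated molecules, by 7.2 kcal/mol. Going from B3LYP-D3(BJ)/def2-SVP to ωB97X-D/6-311+G(d,p)//B3LYP-D3(BJ)/def2-SVP, in electronic energy in the gas phase, raises the barrier, counted from the separated molecules, by 5.2 kcal/mol.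

Where does the step lead? The path closes with a reaction energy in electronic energy between the minima at the two ends of the path at B3LYP-D3(BJ)/def2-SVP in the gas phase that comes to -30.2 kcal/mol. It also closes with a reaction energy in electronic energy between the minima at the two ends of the path at ωB97M-V/def2-TZVP//B3LYP-D3(BJ)/def2-SVP in the gas phase that comes to -34.0 kcal/mol. The step ends on a reaction energy in electronic energy between the separate, relaxed molecules of the two sides at ωB97M-V/def2-TZVP//B3LYP-D3(BJ)/def2-SVP in the gas phase that comes to -51.7 kcal/mol. The blind forecast of -33.0 kcal/mol for the reaction energy in electronic energy between the separate, relaxed molecules of the two sides at ωB97M-V/def2-TZVP//B3LYP-D3(BJ)/def2-SVP in the gas phase lies 18.7 kcal/mol over the calculated value.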